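What sits on the reacting atoms? The step as drawn is `O=[N+]([O-])c1ccc([C:5]#[CH:2])cc1.C[B:8](Cl)[Cl:4]>>C[B:8](Cl)/[C:5](c1ccc([N+](=O)[O-])cc1)=[CH:2]\[Cl:4]`. C5 carries the benzene ring, whose nitro group stands para to the alkyne, and C2 carries a hydrogen. B8 carries a methyl group and two chlorine atoms, and Cl4 is the one that ends on C2. Reading the two sides against each other, C5-B8 and C2-Cl4 are new bonds, B8-Cl4 breaks, and C5-C2, triple on the left, stands double on the right. The methyl group and the other chlorine atom stay on boron. The step drawn here, read from left to right, is a haloboration of an alkyne, boron and the halogen adding to one side over four centres.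

A sceptic asks what a barrier for this step is worth, and that begins with a plain question: where do the structures come from? The saddle point and the minima on both sides were optimised at B3LYP-D3(BJ)/def2-SVP, and every other level here is a single point on those structures. Two things are then open. How high is the barrier at the level of the geometry, and what is the reaction energy? What does each of the other levels give for the same two quantities?

Unless the sentence names something else, read every energy as electronic energy at B3LYP-D3(BJ)/def2-SVP in the gas phase and every barrier as measured from the separated molecules. The calculation finds an 18.1 kcal/mol barrier above the separated molecules, in electronic energy at B3LYP-D3(BJ)/def2-SVP in the gas phase. For the two ends of the step it has a reaction energy that comes to -15.5 kcal/mol between the separate, relaxed molecules of the two sides, in electronic energy at B3LYP-D3(BJ)/def2-SVP in the gas phase.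

Now the basis sets, one at a time. What does B3LYP-D3(BJ)/6-31G(d) give? On those geometries it yields a 17.8 kcal/mol barrier above the separated molecules, in electronic energy at B3LYP-D3(BJ)/6-31G(d)//B3LYP-D3(BJ)/def2-SVP in the gas phase. Its counterpart for the two ends is a reaction energy that comes to -16.6 kcal/mol between the separate, relaxed molecules of the two sides, in electronic energy at B3LYP-D3(BJ)/6-31G(d)//B3LYP-D3(BJ)/def2-SVP in the gas phase. How large is the shift? From B3LYP-D3(BJ)/def2-SVP to B3LYP-D3(BJ)/6-31G(d)//B3LYP-D3(BJ)/def2-SVP the barrier, counted from the separated molecules, moves by 0.3 kcal/mol: the two values count as about the same; both barriers are in electronic energy in the gas phase.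

Next, what of B3LYP-D3(BJ)/def2-TZVP? On the same geometries it yields a 22.1 kcal/mol barrier above the separated molecules, in electronic energy at B3LYP-D3(BJ)/def2-TZVP//B3LYP-D3(BJ)/def2-SVP in the gas phase. Its counterpart for the two ends is a reaction energy that comes to -12.3 kcal/mol between the separate, relaxed molecules of the two sides, in electronic energy at B3LYP-D3(BJ)/def2-TZVP//B3LYP-D3(BJ)/def2-SVP in the gas phase. The sceptic again wants the size of the shift. From B3LYP-D3(BJ)/def2-SVP to B3LYP-D3(BJ)/def2-TZVP//B3LYP-D3(BJ)/def2-SVP the barrier, counted from the separated molecules, rises by 4.0 kcal/mol; both barriers are in electronic energy in the gas phase.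

One level remains to test: what does ωB97X-D/def2-SVP give? On the same geometries it comes out with a 20.1 kcal/mol barrier above the separated molecules, in electronic energy at ωB97X-D/def2-SVP//B3LYP-D3(BJ)/def2-SVP in the gas phase. For the two ends the calculation has a reaction energy that comes to -15.9 kcal/mol between the separate, relaxed molecules of the two sides, in electronic energy at ωB97X-D/def2-SVP//B3LYP-D3(BJ)/def2-SVP in the gas phase. And the shift? From B3LYP-D3(BJ)/def2-SVP to ωB97X-D/def2-SVP//B3LYP-D3(BJ)/def2-SVP the barrier, counted from the separated molecules, rises by 2.0 kcal/mol; both barriers are in electronic energy in the gas phase.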